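Student: When somebody quotes the barrier of this cycloaddition, which number is meant?

Tutor: Let us look at the molecules before any number. In the nitrone `COC(=O)C[N+:3](=[CH2:8])[O-:2]` the methylene carbon C8 is doubly bonded to N3. N3 bears the oxide O2 and a methylene arm that ends in a methyl ester. In the lactone `O=C1OC[CH:4]=[CH:9]1` the ring double bond joins C4 and C9. C9 sits next to the carbonyl group, and C4 sits next to the ring methylene that is bound to the ring oxygen. C8-C4 forms and O2-C9 forms, which gives the bicyclic product `COC(=O)CN1C[C@H]2COC(=O)[C@H]2O1`. The reacting atoms make a ring of five at the exo transition state.

The forecaster reasoned that the ester arm would not conjugate with the dipole and should hardly change the character of the dipole. It reasoned that the carbonyl group should make C4 ready to accept the nitrone carbon, so that the climb would be that of a moderately activated addition of this kind. For the reaction energy the forecaster argued that trading pi bonding for two sigma bonds should release much energy, and it thought that the fused bicycle would take some of that back.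

Now a convention: unless something else is named, an energy here is an electronic energy at ωB97M-V/def2-TZVP on geometries from B3LYP-D3(BJ)/def2-SVP in the gas phase, and a barrier is counted from the separated molecules. With that settled, the calculation finds an 11.5 kcal/mol barrier in electronic energy above the separated molecules at ωB97M-V/def2-TZVP//B3LYP-D3(BJ)/def2-SVP in the gas phase. The blind forecast of 12.5 kcal/mol for the barrier in electronic energy above the separated molecules at ωB97M-V/def2-TZVP//B3LYP-D3(BJ)/def2-SVP in the gas phase came out 1.0 kcal/mol too high, which counts as a hit. On the energy of the whole step, the blind forecast of -28.0 kcal/mol for the reaction energy in electronic energy between the separate, relaxed molecules of the two sides at ωB97M-V/def2-TZVP//B3LYP-D3(BJ)/def2-SVP in the gas phase came out 2.6 kcal/mol too high.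

Next we change the kind of energy and keep the zero. With the vibrational ground state included we have a 13.3 kcal/mol barrier in electronic energy with zero-point energy above the separated molecules at ωB97M-V/def2-TZVP//B3LYP-D3(BJ)/def2-SVP in the gas phase. The thermal step after that leads to a 12.6 kcal/mol barrier in enthalpy above the separated molecules at ωB97M-V/def2-TZVP//B3LYP-D3(BJ)/def2-SVP in the gas phase. The free energy of activation is the free energy of the transition state minus that of the chosen starting point, at a stated temperature and standard state. Here the saddle point has a 26.6 kcal/mol barrier in free energy (harmonic, 1 atm) above the separated molecules at ωB97M-V/def2-TZVP//B3LYP-D3(BJ)/def2-SVP in the gas phase. Treating the low modes after Grimme yields a 27.1 kcal/mol barrier in free energy (low modes after Grimme, 1 atm) above the separated molecules at ωB97M-V/def2-TZVP//B3LYP-D3(BJ)/def2-SVP in the gas phase. Moving the harmonic value to the other standard state leaves a 24.7 kcal/mol barrier in free energy (harmonic, 1 M) above the separated molecules at ωB97M-V/def2-TZVP//B3LYP-D3(BJ)/def2-SVP in the gas phase.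

Last comes the starting point of the count. The two partners form a complex on their way to the saddle point, and from it the same saddle point stands as a 20.6 kcal/mol barrier in electronic energy above the complex of the two partners at ωB97M-V/def2-TZVP//B3LYP-D3(BJ)/def2-SVP in the gas phase.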